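In `C=N[C:6](N)([C:2]#N)[C-:3]=[NH2+:1]>>C=N/[C:6](N)=[C:3](/[C:2]#N)[NH2:1]`, the cyano carbon C2, an amino group and an imine nitrogen capped by a methylene group all sit on C6, and C6 is bonded to C3, which is double-bonded to N1. A carbon-carbon bond forms, a carbon-carbon bond breaks, a carbon-carbon single bond becomes a double bond and a carbon-nitrogen double bond becomes a single bond: this step and the other members of its class, steps that start from one molecule, taken from a public data set and computed anew, share this pattern of bonds. Of a structure only the changing bonds, and which of them have an atom in common, decide on membership; 10 non-hydrogen atoms is the largest member's size. The reactant `C=N[C:6](N)([C:2]#N)[C-:3]=[NH2+:1]` is one neutral molecule with two formal charges on adjacent atoms: C3 is negative and bears no hydrogen, and N1 is positive and bears two hydrogens. C6 bears no hydrogen either; the imine nitrogen on it is double-bonded to the methylene carbon, and C2 is triple-bonded to its nitrogen. The step takes the cyano group from C6 to the adjacent C3: C3-C2 forms and C6-C2 breaks. In the same step C3-N1 drops to a single bond and C3-C6 rises to a double bond. At the saddle point, three of the four labelled atoms, C2, C3 and C6, form a ring, and N1 lies outside it. The product `C=N/[C:6](N)=[C:3](\[NH2:1])[C:2]#N` is an alkene free of formal charges: C3 now bears the cyano group and the amino group of N1, and C6 bears its amino group and the imine nitrogen. Counted from the minimum at the reactant end of the path: electronic energies, gas phase, geometries from B3LYP-D3(BJ)/def2-SVP throughout. 22.6 kcal/mol at M06-2X/def2-TZVP, 24.4 kcal/mol at ωB97M-V/def2-TZVP: this step's barrier moves by +1.8 kcal/mol between the two. Eight of ten of the 137 steps of its class computed alike show a move between +1.2 kcal/mol and +2.8 kcal/mol, with a median of +2.1 kcal/mol: this step lies inside that span. Take the barrier at M06-2X/def2-TZVP of a next step computed alike and add the median of its class; the barrier at ωB97M-V/def2-TZVP should lie within 0.9 kcal/mol of that: in the class itself that held for eight of ten or more of the steps. If nothing is added, this step's barrier at M06-2X/def2-TZVP is 1.8 kcal/mol off the one at ωB97M-V/def2-TZVP; the class's median added gives a sum of 24.7 kcal/mol, 0.3 kcal/mol away: within the allowance. The 137 steps counted include this step.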